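What exactly changes between the two sides of this step, atom by atom?

Begin with the groups on and next to the reacting atoms, as the drawing gives them: `[cH:9]1[cH:7][n:6][n:11][cH:2][n:5]1.CC(C)(C)C(=O)[CH:1]=[CH2:4]>>CC(C)(C)C(=O)[C@@H:1]1[C@H:2]2[N:11]=[N:6][C@H:7]([CH:9]=[N:5]2)[CH2:4]1`. As drawn, from left to right, this step is a Diels-Alder reaction of an azine with an alkene.

On the left stand two molecules. One is a six-membered ring of three carbons and three nitrogens, and each of its carbons carries one hydrogen. In that ring, C7 has N6 and C9 as neighbours, while C2 has N11 and N5. The other molecule is a ketone with a tert-butyl group on one side of its carbonyl carbon and a vinyl group on the other. C1 is the alkene carbon bonded to the carbonyl carbon, and it bears one hydrogen. C4 is the methylene end of the double bond C4-C1.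

On the right stands one bicyclic molecule. C7-C4 and C2-C1 are its two new bonds, and C4-C1 drops to a single bond. In the former ring, C7-N6, N11-C2, C9-C7 and C2-N5 are single bonds as drawn, whereas N6-N11 and C9-N5 are double bonds. C2 and C7 are the bridgeheads, linked by three bridges: N11 with N6, N5 with C9, and C1 with C4. No atom leaves either molecule.

Reaction energies are differences between the separate, relaxed molecules of the two sides; the comparison is of electronic energies in the gas phase; one set of geometries, optimised at B3LYP-D3(BJ)/def2-SVP, serves both levels. This step's reaction energy reads -16.0 kcal/mol at M06-2X/def2-TZVP and -18.7 kcal/mol at ωB97M-V/def2-TZVP: the reaction energy shifts by -2.7 kcal/mol. Within the class, over 586 counted steps, the same change of level shifts the reaction energy by -3.1 kcal/mol in the median, by -3.7 kcal/mol to -2.6 kcal/mol in eight of ten; this step, one of those counted, lies inside that span. With a further step of this class in hand, take 3.1 kcal/mol off the value at M06-2X/def2-TZVP, and the result estimates that step's reaction energy at ωB97M-V/def2-TZVP, allowing 0.6 kcal/mol (how far that span reaches from its median); that margin is on the change of level alone. On this step: -16.0 kcal/mol less 3.1 kcal/mol gives -19.1 kcal/mol, where ωB97M-V/def2-TZVP gives -18.7 kcal/mol; the difference, 0.4 kcal/mol, is inside the margin.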